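On the left of `CO[C:9]1=[CH:3][C@H:2](C(C)C)[C:5]1=O>>CO[C:9](/[CH:3]=[CH:2]/C(C)C)=[C:5]=O`, a methoxy group sits on C9, an isopropyl group and a hydrogen on C2, a carbonyl oxygen on C5 and a hydrogen on C3. The ring drawn there has four members. Within it, C9 and C3 share the double bond, C5 is joined to C9 and to C2, and C2 is a stereocentre. On the right there is no ring. The methoxy group stays on C9, the isopropyl group stays on C2, and C5 now carries two double bonds, one to C9 and one to the oxygen. The double bond between C3 and C2 is drawn with the isopropyl group trans to C9. Both sides hold the same atoms.

Read as bond changes, the drawing says this: C5-C2 breaks, and no bond forms. C5-C9 rises to a double bond, C3-C2 rises to a double bond, and C9-C3 drops to a single bond. As drawn, from left to right, this step is an electrocyclic ring opening of a cyclobutenone to a vinylketene.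

From the structures one would expect the cost of stretching C5-C2 to be weighed against the relief of opening the ring. The forecaster mistakenly reasoned that the methoxy group on C9 would stabilize the ketene through its lone pair, when such a donor in fact destabilizes a ketene. It expected the same group to donate into the developing pi system at the transition state. To the forecaster, the isopropyl group on C2 would have little electronic effect. The forecaster concluded that the barrier should lie a little below that of the bare ring. The forecaster reasoned that the relief of opening the ring and the cost of making a cumulated ketene would roughly balance. It judged that the transition state should then lie near the midpoint, neither early nor late. The forecaster pictured the ring opening as a single concerted motion through one saddle. It expected no intermediate and no shelf on a path of one stage.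

The account now turns to the calculation, and it stays with one path and with the bond that breaks. For all that comes, the level is B3LYP-D3(BJ)/def2-SVP in the gas phase and the energies are given in electronic energy, unless something else is named; a barrier is counted from the minimum at the reactant end of the path. By bond order is meant the Wiberg bond order in the IAO basis, by charge the IAO charge.

C5-C2 is the bond to read along the path. What do its length and its bond order look like on the upper part of the climb? At 50% of the stretch of the path in which the bonds change the electronic energy at B3LYP-D3(BJ)/def2-SVP in the gas phase is 28.8 kcal/mol above the minimum at the reactant end of the path, with C5-C2 at 2.08 Å (bond order 0.54). The same bond can also be placed by its own progress. C5-C2 reaches half of its change at 54% of the stretch of the path in which the bonds change.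

Where does the transition state lie? The transition state comes at 60% of that stretch. The blind forecast that the transition state would be central does not hold: judged by how far the bond changes have come, the transition state is late.

How high is that saddle? The calculation gives a 30.4 kcal/mol barrier in electronic energy above the minimum at the reactant end of the path at B3LYP-D3(BJ)/def2-SVP in the gas phase. Beside it stands a 33.9 kcal/mol barrier in electronic energy above the minimum at the reactant end of the path at ωB97M-V/def2-TZVP//B3LYP-D3(BJ)/def2-SVP in the gas phase. The blind forecast of 25.0 kcal/mol for the barrier in electronic energy above the minimum at the reactant end of the path at B3LYP-D3(BJ)/def2-SVP in the gas phase came out 5.4 kcal/mol too low.

Now the shape of the path as a whole. The blind forecast that the path would run in one stage holds: the path has a single stage.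

Past the saddle, the breaking bond is the one to read again. At 74% of the stretch of the path in which the bonds change the electronic energy at B3LYP-D3(BJ)/def2-SVP in the gas phase is 27.8 kcal/mol above the minimum at the reactant end of the path, with C5-C2 at 2.35 Å (bond order 0.22). The point at 74% of that stretch is not the path's end: its energy stands 14.9 kcal/mol above the minimum at the product end of the path. The calculation finds a reaction energy of 12.9 kcal/mol in electronic energy between the minima at the two ends of the path at B3LYP-D3(BJ)/def2-SVP in the gas phase. At this level, the step lies uphill of the rough balance that the forecaster expected between the relief of opening the ring and the cost of making the ketene.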